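Exam question: trace the reaction below, bond by bond, from the reactant end of its path to the product end.

At the reactant end stand the sulfoxide `N#CC[S:8](=O)CC#N` and the peracid `C[C:5](=[O:2])[O:6][OH:3]`. S8 carries one oxygen atom, drawn double-bonded on both sides of the reaction, and two methylene groups, each ending in a cyano group. In the peracid, C5 carries a methyl group, the doubly bonded O2 and the singly bonded O6; O6 is joined to O3, and O3 bears H3. The reaction as drawn is `N#CC[S:8](=O)CC#N.C[C:5](=[O:2])[O:6][OH:3]>>N#CC[S:8](=O)(CC#N)=[O:3].C[C:5]([OH:2])=[O:6]`. The step drawn here, read from left to right, is an oxidation of a sulfoxide to a sulfone by a peracid. The barrier is computed for the neutral sulfoxide and the neutral peracid in the gas phase, so it gives no rate, and this step alone does not show how a sulfoxide compares with its sulfide.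

Reading the two sides against each other, S8-O3 and H3-O2 form; O3-H3 and O3-O6 break. At the carbon, C5-O2 drops to a single bond and O6-C5 rises to a double bond. O3 ends on S8 as its second oxygen atom, H3 ends on O2, S8 keeps both methylene groups, and C5 keeps its methyl group.

In the calculation, the level is B3LYP-D3(BJ)/def2-SVP in the gas phase, the energies are given in electronic energy and a barrier is counted from the complex of the two partners, unless something else is named. For the bonds, charges are IAO charges and bond orders are Wiberg bond orders in the IAO basis.

The atoms to watch now are O3, which has to leave O6, and S8, which has to take it up; S8-O3 and O3-O6 are the bonds to read. Once 27% of the stretch of the path in which the bonds change lies behind, the electronic energy at B3LYP-D3(BJ)/def2-SVP in the gas phase has come to 18.3 kcal/mol above the complex of the two partners; S8-O3 measures 2.16 Å (bond order 0.22), H3-O2 measures 1.59 Å (0.16), O3-H3 measures 1.01 Å (0.70), O3-O6 measures 1.65 Å (0.72).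

Where does the transition state lie? The transition state comes at 49% of the stretch of the path in which the bonds change. The climb to that saddle point is a barrier that comes to 22.6 kcal/mol in electronic energy above the complex of the two partners at B3LYP-D3(BJ)/def2-SVP in the gas phase. Beside it stands a barrier that comes to 31.3 kcal/mol in electronic energy above the complex of the two partners at ωB97M-V/def2-TZVP//B3LYP-D3(BJ)/def2-SVP in the gas phase.

How far have S8-O3, H3-O2, O3-H3 and O3-O6 come at the saddle point? The four forming and breaking bonds have made 32% of their change in bond order at the transition state, on average: by that measure (under 40% early, over 60% late) it is early; where it lies on the way, in per cent of the stretch, is another measure. At that same point, which is further along, O3-O6 or S8-O3? O3-O6 is further along than S8-O3 at the transition state.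

Do the bonds change together or one after the other? Along the path O3-O6 changes before O3-H3, and along the path O3-O6 changes before H3-O2. As for the two bonds at H3, along the path H3-O2 and O3-H3 change together. Along the path the bonds change in one stage.

Then the bonds to read are O3-H3 and H3-O2, the pair that carries H3 across to O2. Once 76% of the stretch of the path in which the bonds change lies behind, the electronic energy at B3LYP-D3(BJ)/def2-SVP in the gas phase has come to 8.1 kcal/mol above the complex of the two partners; S8-O3 measures 1.78 Å (bond order 0.80), H3-O2 measures 1.10 Å (0.58), O3-H3 measures 1.38 Å (0.28), O3-O6 measures 2.07 Å (0.16). At 76% of that stretch the path is not yet at its end: the energy there lies 63.3 kcal/mol above the minimum at the product end of the path. For the whole step the calculation finds a -55.2 kcal/mol reaction energy in electronic energy between the minima at the two ends of the path at B3LYP-D3(BJ)/def2-SVP in the gas phase. Oxidised sulfur needs a larger basis than def2-SVP. B3LYP-D3(BJ)/def2-SVP puts this step's reaction energy too high: on the same geometries ωB97M-V/def2-TZVP gives -70.1 kcal/mol.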